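As drawn, `COC(OC)[C@@H:7](C)[C:5](=O)[CH:1]=[N+:8]=[N-:3]>>COC(OC)[C@@H:7](C)[CH:1]=[C:5]=O.[N:8]#[N:3]` places a diazomethyl group directly on a carbonyl carbon, with a branched stereocentre on the other side of that carbonyl. The step drawn here, read from left to right, is a Wolff rearrangement. The reactant, `COC(OC)[C@@H:7](C)[C:5](=O)[CH:1]=[N+:8]=[N-:3]`, is one open-chain diazo ketone. Its carbonyl carbon is C5, which is joined on one side to the diazo carbon C1 and on the other to C7. C1 carries one hydrogen and is double-bonded to N8; N8 bears the formal positive charge, and N3, at the end of the chain, bears the formal negative charge. C7, the stereocentre, carries a hydrogen, a methyl group and a dimethoxymethyl group besides its bond to C5. The product side holds two molecules: the ketene `COC(OC)[C@@H:7](C)[CH:1]=[C:5]=O` and dinitrogen, `[N:8]#[N:3]`. Two bonds drawn on the left are gone on the right: C1-N8 breaks, and C7-C5 breaks. One new bond appears, C7-C1, which links the stereocentre to the carbon that carried the diazo group. C5-C1 rises to a double bond, giving the ketene its carbon-carbon-oxygen chain of two double bonds. N8-N3 rises to a triple bond. Neither product carries a formal charge. In this class one molecule becomes two; a single level serves throughout, B3LYP-D3(BJ)/def2-SVP in the gas phase, for geometries and harmonic frequencies too; each reaction energy is the difference between the separate, relaxed molecules of the two sides: what the product side has, less what the reactant side has; 298.15 K, every species an ideal gas at 1 atm. This step's reaction energy is -23.0 kcal/mol in electronic energy and -35.4 kcal/mol in free energy: a correction of -12.4 kcal/mol. By itself the entropy term is -10.4 kcal/mol: each of the two products has translation and rotation of its own, where the one reactant had a single share; beside the entropy term stands -2.0 kcal/mol of zero-point energy and thermal enthalpy. Leaving the class aside and counting all 8,144 computed steps in which one molecule becomes two, none larger than 24 non-hydrogen atoms, around a median of -15.1 kcal/mol, four in five of the corrections lie from -17.1 kcal/mol to -13.3 kcal/mol; where no class is known, take 15.1 kcal/mol off the electronic reaction energy and keep a margin of 2.0 kcal/mol. That margin comes from the steps counted, most of which lose a small molecule, and does not hold for every class: many steps that split a molecule take off about 18 kcal/mol. Narrowed to this class (110 counted steps) the median correction is -12.7 kcal/mol and four in five fall between -13.3 kcal/mol and -12.1 kcal/mol; this step's own correction lies inside that range. To estimate the reaction energy in free energy of a further step of this class, take 12.7 kcal/mol off its electronic reaction energy and allow 0.6 kcal/mol, as far as that range reaches from the median; such a margin covers the correction alone and says nothing of how accurate either reaction energy is. This step by the coarser rule: -38.1 kcal/mol, against -35.4 kcal/mol from the calculation, a gap of 2.7 kcal/mol, outside that rule's margin of 2.0 kcal/mol. The class's rule on this step: -23.0 kcal/mol less 12.7 kcal/mol gives -35.7 kcal/mol, 0.3 kcal/mol from the computed -35.4 kcal/mol, inside the class's margin of 0.6 kcal/mol; here the class's rule comes nearer. This step's electronic reaction energy is better taken from ωB97M-V/def2-TZVP, which on the same geometries gives -34.8 kcal/mol.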